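In what two ways can the azide `[N-]=[N+]=Nc1c(F)c(F)c(F)c(F)c1F` add across the double bond of `C/C=C\[N+](=O)[O-]`, and how do the two transition states compare?

Begin with the atoms as drawn. In `Fc1c(F)c(F)c([N:3]=[N+:7]=[N-:8])c(F)c1F` the pentafluorophenyl ring sits on N3, N7 is the central nitrogen of the chain, and N8 is its terminal atom and carries no substituent. In `C/[CH:2]=[CH:9]\[N+](=O)[O-]` the double bond joins C2 and C9. C2 bears the methyl group and C9 bears the nitro group, and each of the two carbons also carries one hydrogen. The two molecules can meet in two orientations, and each closes a ring of five atoms made of N3, N7, N8, C2 and C9.

One orientation joins the nitro-bearing carbon to the substituted nitrogen: `Fc1c(F)c(F)c([N:3]=[N+:7]=[N-:8])c(F)c1F.C/[CH:2]=[CH:9]\[N+](=O)[O-]>>C[C@H:2]1[N:8]=[N:7][N:3](c2c(F)c(F)c(F)c(F)c2F)[C@H:9]1[N+](=O)[O-]`. Here N3-C9 and N8-C2 form. The other orientation joins the nitro-bearing carbon to the terminal nitrogen: `Fc1c(F)c(F)c([N:3]=[N+:7]=[N-:8])c(F)c1F.C/[CH:2]=[CH:9]\[N+](=O)[O-]>>C[C@H:2]1[N:3](c2c(F)c(F)c(F)c(F)c2F)[N:7]=[N:8][C@H:9]1[N+](=O)[O-]`. Here N3-C2 and N8-C9 form. On both paths the double bond between C2 and C9 drops to a single bond, as does the one between N3 and N7. The ring atoms are the same in the two products, and their neighbours differ. In the product of the former path the nitro-bearing carbon stands next to N3 and the methyl-bearing carbon next to N8. In the product of the latter path the methyl-bearing carbon stands next to N3 and the nitro-bearing carbon next to N8.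

From the structures alone, one would expect the nitro group to decide the orientation. The forecaster reasoned that the nitro group would pull electron density out of the alkene and leave the largest lobe of its empty orbital on C2. It expected the largest lobe of the azide's filled orbital on N3. The forecaster argued that the best pairing would therefore put N3 on C2 and N8 on C9. The forecaster thought that the five fluorines would weaken this preference somewhat and leave it in place. The forecaster judged that a nitro group next to the ring on N3 would be pressed against that ring, and that a methyl group there would meet a smaller contact. The forecaster expected that the nitro-bearing carbon at terminal nitrogen path would have the lower barrier.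

The level is ωB97M-V/def2-TZVP//B3LYP-D3(BJ)/def2-SVP in the gas phase, the energies are given in electronic energy and a barrier is counted from the separated molecules, unless something else is named. The blind forecast that the nitro-bearing carbon at terminal nitrogen path would have the lower barrier does not hold: the barrier in electronic energy above the separated molecules at ωB97M-V/def2-TZVP//B3LYP-D3(BJ)/def2-SVP in the gas phase on the nitro-bearing carbon at terminal nitrogen path, 16.1 kcal/mol, and that on the nitro-bearing carbon at substituted nitrogen path, 16.6 kcal/mol, are about the same.

The two transition states now come one at a time. The bond orders are of Wiberg's kind, in the IAO basis, at B3LYP-D3(BJ)/def2-SVP. Start with the nitro-bearing carbon at substituted nitrogen path, where the reacting atoms at the transition state form a ring of five atoms. In this structure N3-C9 has made 30% of its change in bond order at the transition state of the nitro-bearing carbon at substituted nitrogen path, and N8-C2 has made 46% of its change in bond order. At the transition state of the nitro-bearing carbon at substituted nitrogen path, N3-C9 is less advanced than N8-C2.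

Now take the nitro-bearing carbon at terminal nitrogen path, with its new bonds N3-C2 and N8-C9. Here N3-C2 has made 37% of its change in bond order at the transition state of the nitro-bearing carbon at terminal nitrogen path, and N8-C9 has made 35% of its change in bond order. At the transition state of the nitro-bearing carbon at terminal nitrogen path, N3-C2 and N8-C9 are about equally far along.

Returning to the two barriers, the barrier in electronic energy above the separated molecules at ωB97M-V/def2-TZVP//B3LYP-D3(BJ)/def2-SVP in the gas phase of the nitro-bearing carbon at substituted nitrogen path and that of the nitro-bearing carbon at terminal nitrogen path lie 0.5 kcal/mol apart, which counts as about the same. The nitro-bearing carbon at terminal nitrogen path and the nitro-bearing carbon at substituted nitrogen path lie too close to name a winner.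

What then sets the two transition states apart? Their position along the path comes up next: the transition state is early in both paths. The overall progress of bond making can be compared directly: the mean share of their change in bond order that the two forming bonds have made at the transition state of the nitro-bearing carbon at terminal nitrogen path, 36%, and that at the transition state of the nitro-bearing carbon at substituted nitrogen path, 38%, are about the same. The balance between the two forming bonds is the remaining question at the saddle points: the synchronicity at the transition state of the nitro-bearing carbon at terminal nitrogen path, 0.98, is larger than that at the transition state of the nitro-bearing carbon at substituted nitrogen path, 0.80.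

Turning from the saddle points to the products, the reaction energy in electronic energy between the separate, relaxed molecules of the two sides at ωB97M-V/def2-TZVP//B3LYP-D3(BJ)/def2-SVP in the gas phase on the nitro-bearing carbon at substituted nitrogen path, -33.9 kcal/mol, is lower than that on the nitro-bearing carbon at terminal nitrogen path, -29.0 kcal/mol. The barriers can also be read at the level used for the geometries: the barrier in electronic energy above the separated molecules at B3LYP-D3(BJ)/def2-SVP in the gas phase on the nitro-bearing carbon at terminal nitrogen path, 10.7 kcal/mol, and that on the nitro-bearing carbon at substituted nitrogen path, 10.4 kcal/mol, are about the same.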